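Which groups sit on the reacting atoms of `[BH3-:8][NH3+:3].C1CC([N:5]=[CH2:4])C1>>[BH2:8][NH2:3].C1CC([NH:5][CH3:4])C1`?

The step drawn here, read from left to right, is a transfer of two hydrogens from an amine borane to an imine.

On the left, the amine borane `[BH3-:8][NH3+:3]` joins B8 to N3. B8 bears H8, two further hydrogens and a formal negative charge; N3 bears H3, two further hydrogens and a formal positive charge. The imine `[CH2:4]=[N:5]C1CCC1` has C4 as a methylene end, doubly bonded to N5, and N5 carries a ring carbon. That ring has four carbons.

What stands on the right? The molecule `[BH2:8][NH2:3]` has B8 bonded to N3, each with two hydrogens and no formal charge. In the amine `[CH3:4][NH:5]C1CCC1`, N5 bears the former H3, C4 and the ring carbon, and C4 is a methyl group holding the former H8.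

Which bonds differ between the two sides? H3-N5 forms and H8-C4 forms. H3-N3 breaks and B8-H8 breaks. C4-N5 drops to a single bond.

Electronic energies in the gas phase are used throughout; both levels are run on one set of geometries, from B3LYP-D3(BJ)/def2-SVP; by reaction energy is meant the difference between the separate, relaxed molecules of the two sides.

At B3LYP-D3(BJ)/def2-SVP this step's reaction energy is -31.2 kcal/mol; at B3LYP-D3(BJ)/def2-TZVP it is -30.6 kcal/mol; that is a shift of +0.6 kcal/mol.

Among the 127 steps counted for this class, the shift has its median at +1.1 kcal/mol; +0.5 kcal/mol to +1.8 kcal/mol holds eight of ten; this step, one of those counted, lies inside that span.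

For a further step in this class, the reaction energy at B3LYP-D3(BJ)/def2-TZVP is estimated as the one at B3LYP-D3(BJ)/def2-SVP plus 1.1 kcal/mol, usually to within 0.7 kcal/mol, that span's farthest reach from its median; what the margin covers is the shift's spread among the counted steps, not the error of either level.

On this step: -31.2 kcal/mol plus 1.1 kcal/mol gives -30.1 kcal/mol; the calculation at B3LYP-D3(BJ)/def2-TZVP has -30.6 kcal/mol, 0.5 kcal/mol away, inside the margin.

How often such an estimate holds was counted on some computed cases of the class; for further cases it may hold less often.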